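What happens to the barrier of this step when I change the level of theory?

In `Br/[CH:2]=[CH:8]/[CH:6]=[CH2:9].C[C:3](C=O)=[CH2:5]>>C[C@:3]1(C=O)[CH2:9][CH:6]=[CH:8][C@H:2](Br)[CH2:5]1`, two bonds have to be made: C9-C3 and C2-C5. The drawing shows no bond that breaks outright. Instead, C3-C5, C9-C6 and C8-C2 each drop to a single bond, and C6-C8 rises to a double bond. C2 carries the bromine, C3 carries the methyl group and the formyl group, and C9 and C5 are the two methylene ends. Read around the product and you pass C3, C9, C6, C8, C2 and C5, so a ring of six carbons closes. As drawn, from left to right, this step is a Diels-Alder reaction.

The saddle point we are talking about is exo, with the formyl group as the reference group, and s-cis, and at it the reacting atoms form a ring of six atoms. That saddle point and the minima on both sides were optimised at B3LYP-D3(BJ)/def2-SVP. Every other level here is a single point on those geometries. So your question splits into parts. What does going from the geometry's own level to each other level do to the barrier? How high is the barrier at each level? And what is the reaction energy at each?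

The setting, unless another is named: electronic energy, B3LYP-D3(BJ)/def2-SVP, the gas phase, with a barrier measured from the separated molecules. Take the shifts one level at a time, starting with the level that keeps the same basis set. With B3LYP-D3(BJ)/def2-SVP as the reference, B3LYP/def2-SVP//B3LYP-D3(BJ)/def2-SVP gives a barrier, counted from the separated molecules, that is 10.8 kcal/mol higher, in electronic energy in the gas phase. The next level has a different functional and a different basis set. With B3LYP-D3(BJ)/def2-SVP as the reference, ωB97M-V/def2-TZVP//B3LYP-D3(BJ)/def2-SVP gives a barrier, counted from the separated molecules, that is 6.8 kcal/mol higher, in electronic energy in the gas phase.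

Now the barriers themselves, in the same order, with the geometry's own level in front. Keeping the structures of the saddle point and of the minima on both sides as B3LYP-D3(BJ)/def2-SVP gave them, the barrier in electronic energy above the separated molecules in the gas phase is 13.8 kcal/mol at B3LYP-D3(BJ)/def2-SVP, 24.6 kcal/mol at B3LYP/def2-SVP and 20.6 kcal/mol at ωB97M-V/def2-TZVP.

Last, the two sides of the reaction, level by level. The geometry's own level gives the step a reaction energy of -43.1 kcal/mol between the separate, relaxed molecules of the two sides, in electronic energy at B3LYP-D3(BJ)/def2-SVP in the gas phase. The next level in the same order gives a reaction energy of -33.3 kcal/mol between the separate, relaxed molecules of the two sides, in electronic energy at B3LYP/def2-SVP//B3LYP-D3(BJ)/def2-SVP in the gas phase. The third gives a reaction energy of -45.1 kcal/mol between the separate, relaxed molecules of the two sides, in electronic energy at ωB97M-V/def2-TZVP//B3LYP-D3(BJ)/def2-SVP in the gas phase.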